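`C[C:7](=[O:6])[N:4](CC#N)[SiH3:2]>>C/[C:7]([O:6][SiH3:2])=[N:4]\CC#N`

`C[C:7](=[O:6])[N:4](c1cccc(F)c1)[SiH3:2]>>C/[C:7]([O:6][SiH3:2])=[N:4]\c1cccc(F)c1`

The pair shown is made of two reactions of a single class: each time, from left to right as drawn, a 1,3-shift of a silyl group from nitrogen to oxygen.

Both reactions share one core: the carbon C7 with its methyl group, the oxygen O6, the nitrogen N4 and the silyl silicon Si2. On the left-hand side of the cyanomethyl member and of the 3-fluorophenyl member stands a single amide. Its N4 holds the silyl group through Si2-N4 and is singly bonded to the carbonyl carbon C7, and O6 is the carbonyl oxygen on C7. On the right-hand side stands a single molecule again, with the silyl group on oxygen. Si2-O6 is the new bond there, and Si2-N4 is lost. N4-C7 rises to a double bond, and C7-O6 drops to a single bond. The one group changed from member to member is the remaining substituent on N4: a cyanomethyl group, joined through its methylene carbon, in the cyanomethyl member, and a 3-fluorophenyl ring, joined through a ring carbon, in the 3-fluorophenyl member. On both sides of each reaction that group stands on N4 itself, an atom whose bonds change, and it is next to C7 and, on the left-hand side, to Si2. The cyano group and the fluorine lie further off along that substituent.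

Structures are not part of the comparison: reactants and products are the gas-phase ones in both media; lower means further towards the negative; at 1.0 kcal/mol or less apart, two reaction energies are too close to call; what is compared throughout is the electronic reaction energy at B3LYP-D3(BJ)/def2-SVP; a reaction energy is, for both members, the difference between the reactant and the product, each at its lowest located minimum, left-hand side subtracted from right-hand side.

The reaction energies in the gas phase are 4.7 kcal/mol (the cyanomethyl member) and 2.4 kcal/mol (the 3-fluorophenyl member), so that the 3-fluorophenyl member lies 2.3 kcal/mol lower.

For the reaction energy in a conductor-like polarizable continuum model of toluene the calculation returns 6.0 kcal/mol for the cyanomethyl member and 3.5 kcal/mol for the 3-fluorophenyl member, so that the 3-fluorophenyl member lies 2.5 kcal/mol lower.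

Run the 3-fluorophenyl member's reaction forwards and the cyanomethyl member's backwards, on paper: the energy of that exchange is the 3-fluorophenyl member's reaction energy less the cyanomethyl member's.

As the medium changes, the cyanomethyl member's reaction energy shifts by +1.3 kcal/mol, the 3-fluorophenyl member's by +1.1 kcal/mol; that takes the difference from -2.3 kcal/mol to -2.5 kcal/mol: a change of 0.2 kcal/mol.

For 216 counted pairs from 160 reactions of the class, a pair's difference changes by a median of 0.2 kcal/mol, against 1.1 kcal/mol for a reaction energy alone, both as sizes; in eight pairs out of ten the change is 0.3 kcal/mol or less; for the 95 pairs that can be ranked in the gas phase, the ranking in the conductor-like model of toluene is the same in 88, reversed in none and too close to call in 7; the pairs counted for the class include this pair.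

For one more pair from the class, take the difference in the conductor-like model of toluene to be its value in the gas phase: within 0.3 kcal/mol of that value eight times out of ten; the lower member stays the lower in 88 of 95 pairs that can be ranked; a difference changes by 0.2 kcal/mol in the median, a reaction energy on its own shifts by 1.1 kcal/mol: at least twice as much; agreement between the two settings is counted; the accuracy of the continuum model is a separate matter.

Held against that rule, this pair's difference changes by 0.2 kcal/mol, within the rule's 0.3 kcal/mol; and the 3-fluorophenyl member keeps the lower reaction energy from the gas phase to the conductor-like model of toluene.

How often such an estimate holds was counted on some computed cases of the class; for further cases it may hold less often.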